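Two bonds have to break in `O=C[C@H:6]1[CH2:1][C:3](=O)[O:8]1>>O=C[CH:6]=[CH2:1].O=[C:3]=[O:8]`: C1-C3 and C6-O8. No bond forms between atoms that were apart. The other two changes sit on links already present: C1-C6 rises to a double bond, and O8-C3 rises to a double bond.

What is the starting structure? It is `O=C[C@H:6]1[CH2:1][C:3](=O)[O:8]1`, a lactone whose ring holds four atoms: C6, C1, C3 and O8. C1 is a methylene carbon. C3 is the carbonyl carbon of the lactone, with one oxygen outside the ring and O8 inside it. C6 carries one hydrogen and the formyl group, and it is the one stereocentre of the molecule.

Which fragments does the ring give? Walk round it: C6 to C1, C1 to C3, C3 to O8, O8 back to C6. The two bonds that break, C1-C3 and C6-O8, are opposite edges of this ring, and the other two edges are C1-C6 and O8-C3. Each of those two edges ends up in a molecule of its own.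

What do the fragments become? C3 and O8 leave with the carbonyl oxygen as carbon dioxide, `O=C=O`. C6 and C1 stay with the formyl group as propenal, `[CH2:1]=[CH:6]C=O`, where C6 is an alkene carbon and the stereocentre is gone.

Does the bonding balance? Each of the four ring atoms gives up one single bond and takes one extra bond to its neighbour on the surviving edge. Formal charges are zero on every atom on both sides of the arrow.

How many steps are there? The path runs from the ring to the two molecules over one saddle point, and all four changes belong to the same step. The transition state has the formyl group s-cis to the forming C1-C6 double bond.

How high is that saddle point?

Energies are electronic, at B3LYP-D3(BJ)/def2-SVP; the barrier is counted from the minimum at the reactant end of the path; each number in a solvent rests on single points at the gas-phase geometries and is set against the gas phase; 0.5 kcal/mol or less counts as about the same.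

The calculation gives the step a barrier of 38.5 kcal/mol in the gas phase.

The conductor-like model lowers the barrier by 0.7 kcal/mol in acetonitrile and lowers it by 0.3 kcal/mol in toluene: the second counts as about the same as in the gas phase.

SMD lowers the barrier by 0.8 kcal/mol in acetonitrile and lowers it by 0.4 kcal/mol in toluene: the second counts as about the same as in the gas phase.

Which of the two continuum models is used, the conductor-like one or SMD, moves the barrier by no more than 0.5 kcal/mol for either solvent.

The charges are IAO charges.

The labelled atoms are C1, C3, C6 and O8 of the ring as drawn, where C1-C3 and C6-O8 break and C1-C6 and O8-C3 rise to double bonds.

At the transition state the labelled atoms bear 0.21 e more charge, signs aside, than at the reactant end of the path.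

In every 100 of the 2,962 steps computed alike whose labelled atoms bear over 0.10 e more charge, signs aside, at the transition state, acetonitrile in the conductor-like model lowers the barrier in 71, raises it in 9 and leaves it about the same in 20: this step belongs to the 71 with the lower barrier; in SMD acetonitrile lowers this step's barrier.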